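Which bonds have to be made and broken in `O=[C:7]1[CH2:9][C@:2](c2ccccc2)(c2ccccc2F)[O:6]1>>O=[C:7]=[O:6].Fc1ccccc1[C:2](c1ccccc1)=[CH2:9]`? Two bonds break, C9-C7 and C2-O6. Two others stay in place and change their order as drawn: C9-C2 rises to a double bond and O6-C7 rises to a double bond. No pair of atoms that was apart in the reactant ends up bonded.

What does the starting molecule look like? In `O=[C:7]1[CH2:9][C@:2](c2ccccc2)(c2ccccc2F)[O:6]1`, C2, O6, C7 and C9 make up a four-membered lactone ring. C7 is the carbonyl carbon, bonded to O6 and C9. The carbonyl oxygen on C7 bears no label and stays double-bonded to C7 as drawn. O6 is the ring oxygen, singly bonded to C2 and C7. C9 is a methylene group between C7 and C2. C2 carries O6, C9, a phenyl ring and a second phenyl ring with fluorine ortho to the point of attachment, so C2 is a stereocentre as drawn.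

Where do these atoms end up? Cutting C9-C7 and C2-O6 divides the four ring atoms into two pairs, C2 with C9 and O6 with C7. One pair gives `O=[C:7]=[O:6]`, in which C7 holds both its oxygens. The other gives the alkene `[CH2:9]=[C:2](c1ccccc1)c1ccccc1F`, in which C9 is a methylene end and C2 holds both aryl rings. C2 has three neighbours in the alkene, so the stereocentre is gone. One molecule gives two, and no atom is added or lost. Both aryl rings and the fluorine stay as they are, attached to C2 throughout.

How high is the saddle point between the ring and these two molecules?

Energies are electronic, at B3LYP-D3(BJ)/def2-SVP; the barrier is counted from the minimum at the reactant end of the path; each number in a solvent rests on single points at the gas-phase geometries and is set against the gas phase; 0.5 kcal/mol or less counts as about the same. For this step the calculation finds a barrier of 29.7 kcal/mol in the gas phase.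

With the conductor-like model, acetonitrile lowers the barrier by 7.2 kcal/mol; toluene lowers it by 3.7 kcal/mol. With SMD, acetonitrile lowers the barrier by 6.0 kcal/mol; toluene lowers it by 2.8 kcal/mol. The two continuum models part most for acetonitrile: SMD gives a barrier 1.2 kcal/mol higher than the conductor-like model.

Charges are IAO charges. The labelled atoms are C2, O6, C7 and C9 of the lactone ring as drawn, where C9-C7 and C2-O6 break and C9-C2 and O6-C7 each rise to a double bond. The labelled atoms bear 0.23 e more charge, whatever its sign, at the transition state than at the reactant end of the path. Take 100 steps computed alike whose labelled atoms bear over 0.10 e more charge, signs aside, at the transition state: acetonitrile in the conductor-like model lowers the barrier in 64 of them, leaves it about the same in 20 and raises it in 16; this step is among the 64 with the lower barrier; in SMD acetonitrile lowers this step's barrier. On the same geometries the more reliable ωB97M-V/def2-TZVP gives this step a gas-phase barrier of 36.9 kcal/mol.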